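A: Take `C[B@@H-:4](C1CCCC1)[N+:9](C)=[CH2:8]>>C[B:4](C1CCCC1)[N:9](C)[CH3:8]`: H4-C8 has to form and B4-H4 has to break, and C8-N9 drops to a single bond.

B: What stands around those atoms?

A: B4 carries a methyl group, a cyclopentyl ring and H4. N9 carries a methyl group and the methylene end C8. On the left B4 has a formal minus charge and N9 a formal plus charge; on the right both are neutral, and C8 has become a second methyl group on N9.

B: What kind of step is that?

A: The step drawn here, read from left to right, is a hydride shift from boron to carbon in the Lewis adduct of a borane and an imine. The step starts from the Lewis adduct of the borane and the imine, and the B-N bond stays; the saddle point and the path are computed here for that adduct alone, in the gas phase.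

B: Where were the structures found?

A: The saddle point and the minima on both sides were optimised at B3LYP-D3(BJ)/def2-SVP. Every other level is a single point on those geometries.

B: Then two questions are open. How high is the barrier for taking H4 from B4 to C8, and how far does that number differ from level to level?

A: Here the level is B3LYP-D3(BJ)/def2-SVP in the gas phase, energies are told in electronic energy and a barrier is measured from the minimum at the reactant end of the path, save where something else is named.

B: Begin with the shifts. What does going to B3LYP-D3(BJ)/6-31G(d) do to the barrier?

A: With B3LYP-D3(BJ)/def2-SVP as the reference, B3LYP-D3(BJ)/6-31G(d)//B3LYP-D3(BJ)/def2-SVP moves the barrier, counted from the minimum at the reactant end of the path, by no more than 0.1 kcal/mol, in electronic energy in the gas phase: the two values count as about the same.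

B: And going to M06-2X/def2-TZVP?

A: With B3LYP-D3(BJ)/def2-SVP as the reference, M06-2X/def2-TZVP//B3LYP-D3(BJ)/def2-SVP moves the barrier, counted from the minimum at the reactant end of the path, by no more than 0.1 kcal/mol, in electronic energy in the gas phase: the two values count as about the same.

B: Then ωB97X-D/def2-TZVP.

A: With B3LYP-D3(BJ)/def2-SVP as the reference, ωB97X-D/def2-TZVP//B3LYP-D3(BJ)/def2-SVP moves the barrier, counted from the minimum at the reactant end of the path, by no more than 0.3 kcal/mol, in electronic energy in the gas phase: the two values count as about the same.

B: Now the barriers themselves, in that order of levels.

A: On the geometries optimised at B3LYP-D3(BJ)/def2-SVP, the saddle point's and those of the minima on both sides, the barrier in electronic energy above the minimum at the reactant end of the path in the gas phase comes to 29.5 kcal/mol at B3LYP-D3(BJ)/def2-SVP, 29.6 kcal/mol at B3LYP-D3(BJ)/6-31G(d), 29.4 kcal/mol at M06-2X/def2-TZVP and 29.2 kcal/mol at ωB97X-D/def2-TZVP.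

B: What about the two ends of the path, the adduct on the left and the neutral aminoborane on the right?

A: Starting from the level of the geometries, the step has a reaction energy of -33.6 kcal/mol at B3LYP-D3(BJ)/def2-SVP in the gas phase, in electronic energy, between the minima at the two ends of the path. Next in the same order stands a reaction energy of -32.8 kcal/mol at B3LYP-D3(BJ)/6-31G(d)//B3LYP-D3(BJ)/def2-SVP in the gas phase, in electronic energy, between the minima at the two ends of the path. Then comes a reaction energy of -33.3 kcal/mol at M06-2X/def2-TZVP//B3LYP-D3(BJ)/def2-SVP in the gas phase, in electronic energy, between the minima at the two ends of the path. The calculation closes the series with a reaction energy of -34.0 kcal/mol at ωB97X-D/def2-TZVP//B3LYP-D3(BJ)/def2-SVP in the gas phase, in electronic energy, between the minima at the two ends of the path.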